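We begin at the whiteboard with a ring of six atoms, and we take it from the reaction as drawn: `Cl[C:2]1=[CH:6]C[CH:9]=[CH:5]1.C/[N:1]=[CH:7]/c1ccncc1>>C[N:1]1[C@H:6]2C[C@H:9]([CH:5]=[C:2]2Cl)[C@@H:7]1c1ccncc1`. Going round it, we meet C9, C5, C2, C6, N1 and C7. The five-membered ring of `Cl[C:2]1=[CH:6]C[CH:9]=[CH:5]1` carries chlorine on C2, and a methylene carbon links C6 and C9. In `C/[N:1]=[CH:7]/c1ccncc1`, a methyl group stands on N1 and a pyridine ring on C7. Two bonds form, C9-C7 and C6-N1. C9-C5 drops to a single bond, C2-C6 drops to a single bond, C7-N1 drops to a single bond, and C5-C2 rises to a double bond. The step drawn here, read from left to right, is a hetero-Diels-Alder reaction of a diene with a heterodienophile.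

How high is the barrier of this step? And how many numbers can stand under that one word? We fix the convention now: unless the sentence names something else, read every energy as electronic energy at ωB97M-V/def2-TZVP on geometries from B3LYP-D3(BJ)/def2-SVP in the gas phase and every barrier as measured from the separated molecules. For this saddle point the calculation finds a barrier of 24.9 kcal/mol at ωB97M-V/def2-TZVP//B3LYP-D3(BJ)/def2-SVP in the gas phase, in electronic energy, above the separated molecules.

Now we walk from one kind of energy to the next. The first stop is a barrier of 26.7 kcal/mol at ωB97M-V/def2-TZVP//B3LYP-D3(BJ)/def2-SVP in the gas phase, in electronic energy with zero-point energy, above the separated molecules. Next comes a barrier of 26.0 kcal/mol at ωB97M-V/def2-TZVP//B3LYP-D3(BJ)/def2-SVP in the gas phase, in enthalpy, above the separated molecules. The walk then reaches a barrier of 40.4 kcal/mol at ωB97M-V/def2-TZVP//B3LYP-D3(BJ)/def2-SVP in the gas phase, in free energy (harmonic, 1 atm), above the separated molecules. The treatment of the low modes brings us to a barrier of 41.1 kcal/mol at ωB97M-V/def2-TZVP//B3LYP-D3(BJ)/def2-SVP in the gas phase, in free energy (low modes after Grimme, 1 atm), above the separated molecules. The standard state of a dissolved species is the fixed concentration to which its free energy is referred. Changing the standard state gives a barrier of 38.5 kcal/mol at ωB97M-V/def2-TZVP//B3LYP-D3(BJ)/def2-SVP in the gas phase, in free energy (harmonic, 1 M), above the separated molecules. The same change with the other treatment of the low modes leaves us with a barrier of 39.2 kcal/mol at ωB97M-V/def2-TZVP//B3LYP-D3(BJ)/def2-SVP in the gas phase, in free energy (low modes after Grimme, 1 M), above the separated molecules.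

What do other levels of theory make of the same geometries? With the saddle point and the minima on both sides kept as optimised at B3LYP-D3(BJ)/def2-SVP, the barrier in electronic energy above the separated molecules in the gas phase comes to 19.3 kcal/mol at B3LYP-D3(BJ)/def2-SVP, 32.4 kcal/mol at B3LYP/6-31G(d), 21.5 kcal/mol at M06-2X/6-31G(d) and 24.9 kcal/mol at ωB97M-V/def2-TZVP. We also set two of these beside the level that supplied the geometries. In the first case, going from B3LYP-D3(BJ)/def2-SVP to B3LYP/6-31G(d)//B3LYP-D3(BJ)/def2-SVP, in electronic energy in the gas phase, raises the barrier, counted from the separated molecules, by 13.1 kcal/mol. In the second, going from B3LYP-D3(BJ)/def2-SVP to M06-2X/6-31G(d)//B3LYP-D3(BJ)/def2-SVP, in electronic energy in the gas phase, raises the barrier, counted from the separated molecules, by 2.2 kcal/mol.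

Last we place the molecules in a continuum, with three cases to go through. We start with this one: going from the gas phase to a conductor-like polarizable continuum model of acetonitrile at B3LYP-D3(BJ)/def2-SVP, in electronic energy, moves the barrier, counted from the separated molecules, by 0.5 kcal/mol: the two values count as about the same. The next case is this: going from the gas phase to a conductor-like polarizable continuum model of toluene at B3LYP-D3(BJ)/def2-SVP, in electronic energy, moves the barrier, counted from the separated molecules, by 0.3 kcal/mol: the two values count as about the same. In the third, going from the gas phase to the SMD (solvation model based on density) continuum model of toluene at B3LYP-D3(BJ)/def2-SVP, in electronic energy, raises the barrier, counted from the separated molecules, by 1.5 kcal/mol.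

Where does the step lead? The step has a -11.5 kcal/mol reaction energy at ωB97M-V/def2-TZVP//B3LYP-D3(BJ)/def2-SVP in the gas phase, in electronic energy, between the minima at the two ends of the path. It also has a -7.2 kcal/mol reaction energy at B3LYP-D3(BJ)/def2-SVP in the gas phase, in electronic energy, between the minima at the two ends of the path.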